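The ring in which the bonds change has five atoms at the saddle point of the reaction `C1CC1[C:5](C1CC1)=[S+:1][O-:2].FC(F)(F)[C:7]#[CH:4]>>FC(F)(F)[C:7]1=[CH:4][C:5](C2CC2)(C2CC2)[S:1][O:2]1`: C5, S1 and O2 of one molecule and C4 and C7 of the other. In the reactant `[O-:2][S+:1]=[C:5](C1CC1)C1CC1`, C5 carries two cyclopropyl groups and is double-bonded to S1, and S1 is singly bonded to O2; as drawn, S1 bears a formal positive charge and O2 a formal negative charge. The chain of C5, S1 and O2 has two end atoms, one carbon and one oxygen. In the reactant `[CH:4]#[C:7]C(F)(F)F`, C4 and C7 are joined by a triple bond; C4 carries a hydrogen and C7 carries the trifluoromethyl group. The two ends of the chain meet the two carbons of the triple bond, so two bonds form in this step, and they close the ring. C5 bonds to C4, the carbon with the hydrogen, and O2 bonds to C7, the carbon with the trifluoromethyl group. C5-S1 drops to a single bond in the same step, and C4-C7, a triple bond as drawn, is a double bond in the product `FC(F)(F)[C:7]1=[CH:4][C:5](C2CC2)(C2CC2)[S:1][O:2]1`. No bond breaks as drawn, and the product holds every atom of both reactants. Neither formal charge appears in the drawn product. C5 there has four single bonds: to S1, to C4 and to the two cyclopropyl groups. S1 has two single bonds, to C5 and O2, and O2 has two single bonds, to S1 and C7. C7 holds O2, the trifluoromethyl group and the double bond to C4, which keeps its hydrogen. Every bond inside the two cyclopropyl groups is drawn the same on both sides of the reaction.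

No structure was relaxed in a solvent: each number there rests on single points at the gas-phase geometries and is set against the gas phase; energies are electronic, at B3LYP-D3(BJ)/def2-SVP, the barrier counted from the complex of the two partners; 0.5 kcal/mol or less counts as about the same. For this ring closure the calculation gives a barrier of 18.6 kcal/mol in the gas phase. With the conductor-like model, acetonitrile raises the barrier by 1.4 kcal/mol; toluene raises it by 0.7 kcal/mol. With SMD, acetonitrile raises the barrier by 0.7 kcal/mol; toluene raises it by 0.1 kcal/mol: the second counts as about the same as in the gas phase. The two continuum models part most for acetonitrile: SMD gives a barrier 0.7 kcal/mol lower than the conductor-like model. By charge is meant the IAO charge. The labelled atoms are S1 and O2, C5 with its two cyclopropyl groups, and C4 and C7 of the drawn triple bond; C5-C4 and O2-C7 form at them, C5-S1 drops to a single bond, and C4-C7 becomes a double bond. The labelled atoms bear 0.40 e less charge, whatever its sign, at the transition state than at the reactant end of the path. Take 100 steps computed alike whose labelled atoms bear over 0.10 e less charge, signs aside, at the transition state: acetonitrile in the conductor-like model lowers the barrier in 31 of them, leaves it about the same in 36 and raises it in 33; this step is among the 33 with the higher barrier; in SMD acetonitrile raises this step's barrier.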